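`CCc1cc[c:2]([O:6][C:7](SC)=[S:9])cc1`

What stands at the reacting atoms? C2 is a carbon of a benzene ring, and an ethyl group stands para to it. C2 bears O6, and O6 links the ring to C7. Besides O6, C7 carries S9 by a double bond and a methylsulfanyl group by a single bond. S9 has C7 as its only neighbour. The reacting atoms form an open chain, C2, O6, C7, S9, with the two ends unbonded in the reactant.

The step is drawn as `CCc1cc[c:2]([O:6][C:7](SC)=[S:9])cc1>>CCc1cc[c:2]([S:9][C:7](SC)=[O:6])cc1`.

The step drawn here, read from left to right, is a 1,3 shift of an aryl group from oxygen to sulfur in O-aryl thiono compounds.

What is new in the product? C2 now bears S9 in place of O6: C2-S9 forms and C2-O6 breaks. S9 is now the link between the ring and C7. C7 now bears O6 as a carbonyl oxygen: O6-C7 rises to a double bond, and C7-S9 drops to a single bond.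

On geometries from B3LYP-D3(BJ)/def2-SVP throughout: electronic energies in the gas phase, with barriers from the reactant at its lowest located minimum.

-2.4 kcal/mol: by so much this step's barrier moves from M06-2X/def2-TZVP, 45.0 kcal/mol, to ωB97M-V/def2-TZVP, 42.6 kcal/mol.

Computed alike, 253 steps of its class show a median move of -2.6 kcal/mol; between -2.8 kcal/mol and -2.4 kcal/mol fall eight of ten moves: this step lies at the upper edge of that span.

The class's median added to the barrier at M06-2X/def2-TZVP estimates the barrier at ωB97M-V/def2-TZVP for a next step computed alike, 0.2 kcal/mol being the allowance: the sum lay that near in eight of ten or more of the steps counted.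

If nothing is added, this step's barrier at M06-2X/def2-TZVP is 2.4 kcal/mol off the one at ωB97M-V/def2-TZVP; the median puts the sum at 42.4 kcal/mol, a distance of 0.2 kcal/mol: within the allowance.

This step is one of the 253 steps counted.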